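Here is the reaction I am stuck on, `Fc1ccc(-c2cc[c:7]([N+:6]#[C-:1])cc2)cc1>>Fc1ccc(-c2cc[c:7]([C:1]#[N:6])cc2)cc1`: which bonds change in it, and how high is the barrier?

Two bonds have to change: C7-C1 forms and C7-N6 breaks. Let us take that slowly, atom by atom, with the drawing in front of us. C7 is a carbon of a six-membered ring, and on the left of the arrow it is bonded to N6. N6 in turn is joined to C1 by a triple bond, and C1 is the end of the chain, bonded to nothing further. Count the bonds at N6: three to C1 and one to C7, four in all, and the drawing gives N6 a formal positive charge. C1 has the triple bond alone and bears a formal negative charge. This is an isocyano group on a ring.

Now the right of the arrow. C7 is bonded to C1, C1 is joined to N6 by a triple bond, and N6 is the end of the chain. C1 now has four bonds, N6 has three, and neither atom bears a formal charge. This is a cyano group. The triple bond between the two atoms is drawn on both sides of the arrow: the pair stays joined and turns end for end on the ring.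

Everything else keeps its neighbours. The ring that carries C7 is joined, at the position opposite C7, to a second six-membered ring, and that ring carries a fluorine opposite the bond between the two rings. One molecule stands on each side of the arrow, with no reagent beside it, and the two are isomers: every atom on the left is there on the right. The step runs through one saddle point between a minimum at each end. The drawing says where the step starts and where it ends, and it leaves the height of that saddle point open.

Energies are electronic, at B3LYP-D3(BJ)/def2-SVP; the barrier is counted from the minimum at the reactant end of the path; each number in a solvent rests on single points at the gas-phase geometries and is set against the gas phase; 0.5 kcal/mol or less counts as about the same. For this step the calculation gives a barrier of 41.9 kcal/mol in the gas phase. In the conductor-like model acetonitrile raises the barrier by 0.2 kcal/mol and toluene raises it by 0.2 kcal/mol: both count as about the same as in the gas phase. In SMD acetonitrile lowers the barrier by 0.5 kcal/mol and toluene lowers it by 0.3 kcal/mol: both count as about the same as in the gas phase. Between the conductor-like model and SMD the barrier differs most for acetonitrile: by 0.7 kcal/mol, SMD's being the lower.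

Charges are IAO charges. The labelled atoms as drawn are the ring carbon C7, the nitrogen N6 and the carbon C1, and at them C7-C1 forms and C7-N6 breaks. The labelled atoms bear about as much charge, whatever its sign, at the transition state as at the reactant end of the path: within 0.10 e. Of every 100 of the 8,461 steps computed alike whose labelled atoms bear about as much charge, signs aside, at the transition state, within 0.10 e, acetonitrile in the conductor-like model lowers the barrier in 54, leaves it about the same in 33 and raises it in 13: this step is one of the 33 with about the same barrier; in SMD acetonitrile leaves this step's barrier about the same.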